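Student: I keep seeing several barriers quoted for a single saddle point, so what does "the barrier" mean for this step?

Tutor: Let us begin with the drawing, `C[Si](C)(C)O[C:7]1=[C:5](C)[O:9][C:2](=[O:8])[C:4]1=[O:1]>>C[Si](C)(C)O[C:7]([C:5](C)=[O:9])=[C:4]=[O:1].[C-:2]#[O+:8]`. On the left stands a five-membered ring of O9 and four carbons. C2 carries the carbonyl oxygen O8 and sits between the ring oxygen O9 and C4. C4 carries its own carbonyl oxygen, O1, and its other neighbour is C7. C7 bears the trimethylsilyloxy group, and C5, between C7 and O9, bears the methyl group. Two bonds break, O9-C2 and C2-C4, and C2 leaves with O8 as a separate molecule. On the right, C4-C7 rises to a double bond, C7-C5 drops to a single bond, O9-C5 rises to a double bond and C2-O8 rises to a triple bond.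

As drawn, from left to right, this step is a loss of carbon monoxide from a furan-2,3-dione to an alpha-oxoketene.

Three questions are now open. How high is the saddle point above the reactant? Which way does that number move from one kind of energy to the next, and how far? Where does the path end?

For this step, barriers are counted from the reactant at its lowest located minimum; unless something else is named they are given in electronic energy, in the gas phase, at ωB97M-V/def2-TZVP//B3LYP-D3(BJ)/def2-SVP. Our starting point is the bare electronic energy, where the calculation finds a 34.5 kcal/mol barrier in electronic energy above the reactant at its lowest located minimum at ωB97M-V/def2-TZVP//B3LYP-D3(BJ)/def2-SVP in the gas phase.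

Now we walk through the kinds of energy, one at a time, always at the same saddle point. With the zero-point term included, the step has a 31.3 kcal/mol barrier in electronic energy with zero-point energy above the reactant at its lowest located minimum at ωB97M-V/def2-TZVP//B3LYP-D3(BJ)/def2-SVP in the gas phase.

Enthalpy is next in line, and here the step shows a 32.2 kcal/mol barrier in enthalpy above the reactant at its lowest located minimum at ωB97M-V/def2-TZVP//B3LYP-D3(BJ)/def2-SVP in the gas phase.

Free energy comes after that, and the computed value is a 29.7 kcal/mol barrier in free energy (harmonic, 1 atm) above the reactant at its lowest located minimum at ωB97M-V/def2-TZVP//B3LYP-D3(BJ)/def2-SVP in the gas phase.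

The treatment of low modes after Grimme gives each vibration an entropy between that of a harmonic oscillator and that of a free rotor, closer to the rotor the softer the vibration, while zero-point energy and enthalpy stay harmonic. With this treatment, the step has a 30.3 kcal/mol barrier in free energy (low modes after Grimme, 1 atm) above the reactant at its lowest located minimum at ωB97M-V/def2-TZVP//B3LYP-D3(BJ)/def2-SVP in the gas phase.

The standard state is the last thing to vary. For the harmonic treatment, the step then has a 29.7 kcal/mol barrier in free energy (harmonic, 1 M) above the reactant at its lowest located minimum at ωB97M-V/def2-TZVP//B3LYP-D3(BJ)/def2-SVP in the gas phase. With the low modes after Grimme, it has a 30.3 kcal/mol barrier in free energy (low modes after Grimme, 1 M) above the reactant at its lowest located minimum at ωB97M-V/def2-TZVP//B3LYP-D3(BJ)/def2-SVP in the gas phase.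

That leaves the end of the path.

The step has a reaction energy in electronic energy between the minima at the two ends of the path at B3LYP-D3(BJ)/def2-SVP in the gas phase that comes to 28.6 kcal/mol.

The calculation also has a reaction energy in electronic energy between the minima at the two ends of the path at ωB97M-V/def2-TZVP//B3LYP-D3(BJ)/def2-SVP in the gas phase that comes to 21.0 kcal/mol.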